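`CC(=O)/[CH:2]=[N+:3](/C)[O-:6].C[C:7]#[C:9]c1ccoc1>>CC(=O)[C@H:2]1[N:3](C)[O:6][C:7](C)=[C:9]1c1ccoc1`

`C/[N+:3]([O-:6])=[CH:2]/C1CC1.C[C:7]#[C:9]c1ccoc1>>C[N:3]1[O:6][C:7](C)=[C:9](c2ccoc2)[C@@H:2]1C1CC1`

The two reactions drawn here belong to one class: read from left to right, each is a 1,3-dipolar cycloaddition of a nitrone to an alkyne.

The alkyne is the same in the acetyl member and the cyclopropyl member. Its triple bond joins C7 and C9: C7 carries a methyl group, and C9 carries a furan ring, attached at a ring carbon that is not bonded to the ring oxygen. The reacting part of the nitrone is also the same in both. C2 is double-bonded to N3, N3 carries a methyl group and a formal positive charge, and O6 sits on N3 with a formal negative charge.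

In both reactions two bonds form, C2-C9 and O6-C7. C2-N3 drops to a single bond and C9-C7 drops to a double bond. No bond breaks as drawn.

The one change is the group on C2, which also carries a hydrogen. The acetyl member has an acetyl group there, attached through its carbonyl carbon. The cyclopropyl member has a cyclopropyl group, a three-membered carbon ring. Either way, the group sits directly on a reacting atom, one that gains a bond.

Each product is an uncharged five-membered ring running C2, N3, O6, C7, C9 and back to C2. The methyl groups stay on N3 and C7, and the furan ring stays on C9. C2 is now a stereocentre, bearing the acetyl group in one product and the cyclopropyl group in the other.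

Which barrier is the lower is said only for gaps over 1.0 kcal/mol; the zero of both barriers is the separated molecules; one set of geometries, from the gas phase, serves both media; all barriers here are electronic energies from one level, B3LYP-D3(BJ)/def2-SVP.

The acetyl member comes to a barrier of 7.7 kcal/mol in the gas phase, the cyclopropyl member to one of 9.7 kcal/mol: the acetyl member has the lower barrier, by 2.0 kcal/mol.

In a conductor-like polarizable continuum model of acetonitrile one finds a barrier of 12.2 kcal/mol for the acetyl member and of 14.2 kcal/mol for the cyclopropyl member; between the two lies a gap of 2.0 kcal/mol, the acetyl member being the lower.

The change from the gas phase to the conductor-like model of acetonitrile moves the acetyl member's barrier by +4.5 kcal/mol and the cyclopropyl member's by +4.5 kcal/mol: taken as the cyclopropyl member's barrier less the acetyl member's, the gap is +2.0 kcal/mol before the change and after, the same to the tenth.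

Over 438 counted pairs, made of 420 reactions of this class, barriers move by 4.0 kcal/mol in the median, gaps by 0.4 kcal/mol, each taken without its sign; in eight of ten pairs the gap moves by 0.9 kcal/mol at most; of the 285 pairs whose gap is called in the gas phase, the order in the conductor-like model of acetonitrile is the same in 244, the reverse in 2 and too close to call in 39; this pair is one of those counted.

Turning to a further pair of the class, the gap in the conductor-like model of acetonitrile is estimated as the gap in the gas phase, plus or minus 0.9 kcal/mol in eight cases of ten; a barrier by itself moves by 4.0 kcal/mol in the median, at least twice as far as a gap (0.4 kcal/mol); the 0.9 kcal/mol comes from the spread of the gaps' moves and says nothing of the error of the continuum model.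

Worked on this pair: a move of 0.0 kcal/mol, within the allowance of 0.9 kcal/mol; the pair's order holds: the acetyl member has the lower barrier in the gas phase and in the conductor-like model of acetonitrile.

How often such an estimate holds was counted on some computed cases of the class; for further cases it may hold less often.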